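In the reaction `Oc1nc([NH2:7])[cH:9][nH]1>>Oc1nc([NH3+:7])[c-:9][nH]1`, the amino nitrogen N7 sits on a ring carbon, and the neighbouring ring carbon C9 carries H9.

Sorted by what happens to the bonds, this step stands with steps that start from one molecule, from two public data sets, recomputed alike, in which likewise a hydrogen-nitrogen bond forms and a carbon-hydrogen bond breaks. Membership goes by the changing bonds and by which of them share an atom, not by what else the molecule bears; the largest member has 9 non-hydrogen atoms.

The reactant `[NH2:7]c1[cH:9][nH]c(O)n1` is an imidazole, a five-membered ring of three carbons and two nitrogens, with a hydroxy group on the carbon between the two ring nitrogens. One of those nitrogens bears a hydrogen and is bonded to C9; the other bears none and is bonded to the carbon that carries the amino group. N7 is a neutral amino nitrogen with two hydrogens, and H9 is the one hydrogen on C9. N7 and C9 stand apart by one ring carbon, and no bond joins them in either structure. H9 moves across that gap within the one molecule: the C9-H9 bond breaks and the N7-H9 bond forms. The product `[NH3+:7]c1[c-:9][nH]c(O)n1` carries three hydrogens on N7, which is now an ammonium nitrogen with a formal positive charge. C9 has its two ring bonds as its sole bonds and bears a formal negative charge.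

Barriers from the minimum at the reactant end of the path, in electronic energy, in the gas phase, on geometries optimised at B3LYP-D3(BJ)/def2-SVP. This step's barrier is 77.4 kcal/mol at M06-2X/def2-TZVP and 76.9 kcal/mol at ωB97M-V/def2-TZVP: it moves by -0.5 kcal/mol. Among the 223 steps of its class computed alike the median move is -1.2 kcal/mol; between -2.5 kcal/mol and 0.0 kcal/mol lie eight of ten: this step lies inside that span. The class's median move, -1.2 kcal/mol, is smaller than the allowance, so it is the allowance that counts; for a next step computed alike expect the barrier at ωB97M-V/def2-TZVP within 1.3 kcal/mol of its barrier at M06-2X/def2-TZVP plus the class's median: of the steps counted, eight of ten or more bear that out. Left as it stands, this step's 77.4 kcal/mol at M06-2X/def2-TZVP lies 0.5 kcal/mol from its barrier at ωB97M-V/def2-TZVP; adding the median gives 76.2 kcal/mol and leaves 0.7 kcal/mol: within the allowance; on this step the median added makes the miss larger, not smaller. This step belongs to the 223 steps counted.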